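`C[N+:9](=[CH2:8])[C-:2](C#N)[CH:3]=[O:6]>>C[N:9]1[CH2:8][O:6][CH:3]=[C:2]1C#N`

`CC(=O)OC[C:3]([C-:2](C#N)[N+:9](C)=[CH2:8])=[O:6]>>CC(=O)OC[C:3]1=[C:2](C#N)[N:9](C)[CH2:8][O:6]1`

As drawn, from left to right, either reaction is a ring closure of an acyl azomethine ylide to a 4-oxazoline.

The single change between the two structures is the group on C3: the hydrogen member carries a hydrogen atom there, the acetoxymethyl member an acetoxymethyl group, attached through its methylene carbon. The rest of the drawing is common to both. Each reactant is an open-chain molecule with two formal charges: N9 is positive, bears a methyl group and is double-bonded to the methylene carbon C8, while C2 is negative and bears a cyano group. C2 links N9 to C3, and C3 is a carbonyl carbon, double-bonded to O6. The hydrogen member is an aldehyde, the acetoxymethyl member a ketone. In both reactions the new bond C8-O6 forms and no bond breaks. C3-O6 drops to a single bond, N9-C8 drops to a single bond, and C2-C3 rises to a double bond. The changed group sits on C3, which keeps its neighbours and is directly bonded to O6, the atom that gains the new bond. Each product is neutral and holds a five-membered ring with one nitrogen and one oxygen atom. The ring runs through O6, C8, N9, C2 and C3, with the methyl group on N9, the cyano group on C2 and the varied group on C3.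

A barrier means, for both members, the height above the reactant at its lowest located minimum; each structure is the one optimised at B3LYP-D3(BJ)/def2-SVP, whatever the level of its energy; at 1.0 kcal/mol or less a gap counts as too close to call; the barriers are given in electronic energy, in the gas phase.

At B3LYP-D3(BJ)/def2-SVP the calculation gives 11.1 kcal/mol for the hydrogen member and 7.6 kcal/mol for the acetoxymethyl member: the acetoxymethyl member has the lower barrier, by 3.5 kcal/mol.

For the hydrogen member the barrier at ωB97M-V/def2-TZVP is 8.6 kcal/mol, for the acetoxymethyl member it is 5.6 kcal/mol; the gap is 3.0 kcal/mol, and the lower barrier is the acetoxymethyl member's.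

The change from B3LYP-D3(BJ)/def2-SVP to ωB97M-V/def2-TZVP moves the hydrogen member's barrier by -2.5 kcal/mol and the acetoxymethyl member's by -2.0 kcal/mol; taken as the acetoxymethyl member's barrier less the hydrogen member's, the gap is -3.5 kcal/mol at B3LYP-D3(BJ)/def2-SVP and -3.0 kcal/mol at ωB97M-V/def2-TZVP, a move of 0.5 kcal/mol.

Taking the counted pairs of the class together, 30 pairs of 33 reactions, the sizes of the moves have these medians: 2.2 kcal/mol for a barrier, 0.4 kcal/mol for a gap; for eight of ten gaps the move is 0.6 kcal/mol or less; where the gap is called at B3LYP-D3(BJ)/def2-SVP, in 16 pairs, the order holds at ωB97M-V/def2-TZVP in 12, turns in none and is too close to call in 4; this pair is one of those counted.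

Where a further pair of the class comes in, the gap at ωB97M-V/def2-TZVP is usually found within 0.6 kcal/mol of the gap at B3LYP-D3(BJ)/def2-SVP; a barrier by itself moves by 2.2 kcal/mol in the median, at least twice as far as a gap (0.4 kcal/mol); how true either level is lies outside these numbers.

This pair's gap moves by 0.5 kcal/mol, within the allowance of 0.6 kcal/mol; the pair's order holds: the acetoxymethyl member has the lower barrier at B3LYP-D3(BJ)/def2-SVP and at ωB97M-V/def2-TZVP.

How often such an estimate holds was counted on some computed cases of the class; for further cases it may hold less often.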